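Question: for the fragmentation `C[C:7](C)([O:6]N)[NH:3][CH:4]=O>>C[C:7](C)=[NH:3].N[O:6][CH:4]=O`, how high is the barrier at each level applied to it, and how does the number move when the level changes?

Answer. Start with the bonds. C4-O6 forms. N3-C4 breaks, and C7-O6 breaks. C7-N3, drawn single in `C[C:7](C)([O:6]N)[NH:3][CH:4]=O`, rises to a double bond in `C[C:7](C)=[NH:3]`. In words: the formyl carbon C4 leaves the nitrogen N3 and is taken up by the oxygen O6, which in turn leaves the quaternary carbon C7. What remains of the carbon skeleton is the imine `C[C:7](C)=[NH:3]`; the oxygen fragment, still carrying its amino group, departs with the formyl group as `N[O:6][CH:4]=O`. The four atoms N3, C4, O6 and C7 are all that take part, and at the saddle point these reacting atoms form a ring of four atoms.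

The saddle point and the minima on both sides of it were optimised at B3LYP-D3(BJ)/def2-SVP in the gas phase; every other level is a single point on those geometries. On the convention for what comes next: unless something else is named, an energy here is an electronic energy at B3LYP-D3(BJ)/def2-SVP in the gas phase, and a barrier is counted from the minimum at the reactant end of the path.

How high is the climb, and what does each level make of it? The calculation finds that the barrier in electronic energy above the minimum at the reactant end of the path in the gas phase, always with the saddle point and the minima on both sides as optimised at B3LYP-D3(BJ)/def2-SVP, comes to 52.0 kcal/mol at B3LYP-D3(BJ)/def2-SVP, 51.3 kcal/mol at B3LYP/def2-SVP, 58.6 kcal/mol at M06-2X/def2-TZVP and 56.1 kcal/mol at ωB97M-V/def2-TZVP.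

What does the step cost or return between its two ends? At the geometry's own level the calculation gives a reaction energy of 7.5 kcal/mol in electronic energy between the minima at the two ends of the path at B3LYP-D3(BJ)/def2-SVP in the gas phase. Leaving out the dispersion term gives a reaction energy of 4.3 kcal/mol in electronic energy between the minima at the two ends of the path at B3LYP/def2-SVP//B3LYP-D3(BJ)/def2-SVP in the gas phase. Next comes a reaction energy of 9.7 kcal/mol in electronic energy between the minima at the two ends of the path at M06-2X/def2-TZVP//B3LYP-D3(BJ)/def2-SVP in the gas phase. The remaining level gives a reaction energy of 7.9 kcal/mol in electronic energy between the minima at the two ends of the path at ωB97M-V/def2-TZVP//B3LYP-D3(BJ)/def2-SVP in the gas phase.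

Now the shifts of the barrier against the geometry's own level, in the same order of levels. At B3LYP-D3(BJ)/def2-SVP, in electronic energy, the D3(BJ) dispersion term moves the barrier, counted from the minimum at the reactant end of the path, by 0.7 kcal/mol, which counts as about the same. According to the calculation, in electronic energy in the gas phase, the change from B3LYP-D3(BJ)/def2-SVP to M06-2X/def2-TZVP//B3LYP-D3(BJ)/def2-SVP raises the barrier, counted from the minimum at the reactant end of the path, by 6.6 kcal/mol. Likewise, in electronic energy in the gas phase, the change from B3LYP-D3(BJ)/def2-SVP to ωB97M-V/def2-TZVP//B3LYP-D3(BJ)/def2-SVP raises the barrier, counted from the minimum at the reactant end of the path, by 4.1 kcal/mol.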